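`C[C:3](N)([NH:6][NH:8]N)[CH2:4]O`

On C3 of the reactant sit a methyl group, an amino group, the hydroxymethyl carbon C4 and N6, the start of a chain of three nitrogens: `C[C:3](N)([NH:6][NH:8]N)[CH2:4]O>>C[C-:3](N)/[NH+:6]=[N:8]/N.O[CH3:4]`. A carbon-hydrogen bond forms, a carbon-carbon bond breaks, a hydrogen-nitrogen bond breaks and a nitrogen-nitrogen single bond becomes a double bond: this step and the other members of its class, steps that start from one molecule, taken from a public data set and computed anew, share this pattern of bonds. The class takes in which changing bonds share an atom and leaves out all else in a structure; in size the members go up to 10 non-hydrogen atoms.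

The reactant, `C[C:3](N)([CH2:4]O)[NH:6][NH:8]N`, is a single open-chain molecule with no ring and no formal charge. C3 bears no hydrogen. C4 is a methylene carbon that carries a hydroxyl group and is bonded to C3. N6 bears one hydrogen and is bonded to C3 and to N8. N8 bears H8 and is bonded to the amino group that ends the chain. Along the skeleton, C3 and N6 stand between C4 and N8. C3-C4 breaks, and N8-H8 breaks. C4-H8 forms, which hands H8 to the hydroxymethyl carbon and gives methanol, `CO`. One molecule has become two. What is new in the other product, `C[C-:3](N)/[NH+:6]=[N:8]/N`, is a double bond between N6 and N8, a formal negative charge on C3 and a formal positive charge on N6, which keeps its hydrogen. N8 now bears no hydrogen.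

Counted from the minimum at the reactant end of the path: electronic energies, gas phase, geometries from B3LYP-D3(BJ)/def2-SVP throughout. +7.9 kcal/mol: by so much this step's barrier moves from B3LYP-D3(BJ)/def2-SVP, 56.4 kcal/mol, to ωB97M-V/def2-TZVP, 64.3 kcal/mol. Of its class 57 steps are computed alike: for them that move has a median of +7.3 kcal/mol, and eight of ten lie between +5.9 kcal/mol and +8.8 kcal/mol: this step lies inside that span. For a next step of this class computed alike, add the class's median to its barrier at B3LYP-D3(BJ)/def2-SVP and allow 1.5 kcal/mol either way for the barrier at ωB97M-V/def2-TZVP: eight of ten or more of the counted steps lay inside. With nothing added this step's barriers at B3LYP-D3(BJ)/def2-SVP and at ωB97M-V/def2-TZVP lie 7.9 kcal/mol apart; adding the median gives 63.7 kcal/mol and leaves 0.6 kcal/mol: within the allowance. This step is itself among the 57 steps counted.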